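In `Fc1cc(F)cc([C:6]2=[CH:4][CH:8]=[CH:7][C@@H:2]2[SiH3:5])c1` the silyl group sits on C2, the one saturated carbon of the five-membered ring. C2 has two ring neighbours. C6 carries the difluorophenyl group and C7 carries a hydrogen. The remaining ring bonds are drawn with two double bonds, C6-C4 and C8-C7.

Which neighbour can receive the silicon? Either one can, and the structures give two products. In both paths Si5-C2 breaks.

On path 2 the silicon moves to the aryl-bearing carbon, C6. Written out, this path is `Fc1cc(F)cc([C:6]2=[CH:4][CH:8]=[CH:7][C@@H:2]2[SiH3:5])c1>>Fc1cc(F)cc([C@@:6]2([SiH3:5])[CH:4]=[CH:8][CH:7]=[CH:2]2)c1`. Si5-C6 forms. C2-C7 rises to a double bond, C4-C8 rises to a double bond, C6-C4 drops to a single bond and C8-C7 drops to a single bond.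

On path 1 the silicon moves to C7, the neighbour with the hydrogen. Written out, this path is `Fc1cc(F)cc([C:6]2=[CH:4][CH:8]=[CH:7][C@@H:2]2[SiH3:5])c1>>Fc1cc(F)cc([C:6]2=[CH:2][C@@H:7]([SiH3:5])[CH:8]=[CH:4]2)c1`. Si5-C7 forms. C2-C6 rises to a double bond, C8-C4 rises to a double bond, C7-C8 drops to a single bond and C4-C6 drops to a single bond.

What should the structures lead one to expect? The forecaster reasoned that C6 would have to pyramidalise on path 2. It reasoned that this would pull the aryl ring out of conjugation with the ring double bonds. The forecaster thought that the silyl hydrogens would press on the ortho positions of that ring. The forecaster expected the quaternary carbon of the path 2 product to make that product less stable, and it thought that the transition state would be raised accordingly. The aryl group should stay conjugated with the diene on path 1, in the transition state and in the product. The forecaster expected that path 1 would have the lower barrier, and it guessed a size for the gap.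

Energies are given in electronic energy at ωB97M-V/def2-TZVP//B3LYP-D3(BJ)/def2-SVP in the gas phase, unless something else is named, and a barrier is counted from the reactant at its lowest located minimum. On the two barriers, the blind forecast that path 1 would have the lower barrier holds: the barrier in electronic energy above the reactant at its lowest located minimum at ωB97M-V/def2-TZVP//B3LYP-D3(BJ)/def2-SVP in the gas phase on path 2, 14.6 kcal/mol, is higher than that on path 1, 12.4 kcal/mol. The blind forecast of 4.0 kcal/mol for the gap by which path 1 would lie below the other, both barriers taken in electronic energy above the reactant at its lowest located minimum at ωB97M-V/def2-TZVP//B3LYP-D3(BJ)/def2-SVP in the gas phase, came out 1.8 kcal/mol too large, which counts as a hit.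

Where does that leave the fork? Path 1 is favoured over path 2, of the paths computed, and the barrier in electronic energy above the reactant at its lowest located minimum at ωB97M-V/def2-TZVP//B3LYP-D3(BJ)/def2-SVP in the gas phase of path 2 lies 2.2 kcal/mol above that of path 1.

How far has the silicon travelled at each transition state? The bond orders are of Wiberg's kind, in the IAO basis and the charges are IAO charges, at B3LYP-D3(BJ)/def2-SVP. Si5-C6 has covered 54% of the way to its product bond order at the transition state of path 2, and Si5-C7 has covered 52% of the way to its product bond order at the transition state of path 1. The transition state is central in both paths. The two paths are about the same in the share of its change in bond order that Si5-C2 has made, the charge on Si5 and the charge on C2, all at the transition state.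

What of the receiving carbons themselves? The calculation places C6 with a charge of -0.10 e at the transition state of path 2 beside C7 with a charge of -0.24 e at the transition state of path 1.

Now the two products. The reaction energy in electronic energy between the separate, relaxed molecules of the two sides at ωB97M-V/def2-TZVP//B3LYP-D3(BJ)/def2-SVP in the gas phase on path 1, 0.7 kcal/mol, is lower than that on path 2, 5.4 kcal/mol.

A second pair of barriers comes from the method of the geometries: the barrier in electronic energy above the reactant at its lowest located minimum at B3LYP-D3(BJ)/def2-SVP in the gas phase on path 1, 14.5 kcal/mol, is lower than that on path 2, 17.2 kcal/mol.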